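The cyclopropyl member: `N#Cc1cccc([CH2:4][OH:3])c1.C1CC1[CH:2]=[O:9]>>N#Cc1cccc([CH:4]=[O:3])c1.C1CC1[CH2:2][OH:9]`

The methoxymethyl member: `N#Cc1cccc([CH2:4][OH:3])c1.COC[CH:2]=[O:9]>>N#Cc1cccc([CH:4]=[O:3])c1.COC[CH2:2][OH:9]`

Each of the two reactions drawn here, read from left to right, is an uncatalysed transfer of two hydrogens from an alcohol to a carbonyl group.

The single change between the two structures is the group on C2, the carbonyl carbon of the aldehyde. The cyclopropyl member has a three-membered carbon ring joined to C2 through one ring carbon. The methoxymethyl member has a methylene carbon joined to C2, and that methylene carbon carries an oxygen with a methyl group on it. C2 is itself a reacting atom: it takes up a new bond to the former H4, and the varied group stands directly on it.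

The alcohol is the same molecule in both members: a benzene ring with a cyano group and, meta to it, a hydroxymethyl group. Its methylene carbon is C4, which bears O3 and H4, and O3 bears H3. In the aldehyde, C2 is double-bonded to O9.

Same bond changes in both members: H4 moves from C4 to C2, and H3 moves from O3 to O9. So H4-C2 and H3-O9 form, while H4-C4 and O3-H3 break. C4-O3 rises to a double bond and C2-O9 drops to a single bond.

Products: the alcohol comes out as an aldehyde, with the cyano group still meta to the carbonyl carbon C4. The other product is cyclopropylmethanol in the cyclopropyl member and the monomethyl ether of ethylene glycol in the methoxymethyl member.

No structure is optimised anew in the solvent model: the geometries are the gas-phase ones; the kind of energy and the level stay the same throughout: electronic energy, at B3LYP-D3(BJ)/def2-SVP; a barrier means, for both members, the height above the separated molecules; a gap is called only where it is larger than 1.0 kcal/mol.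

In the gas phase the calculation gives 19.6 kcal/mol for the cyclopropyl member and 12.7 kcal/mol for the methoxymethyl member, a gap of 6.9 kcal/mol with the methoxymethyl member as the lower.

For the cyclopropyl member the barrier in a conductor-like polarizable continuum model of toluene is 20.8 kcal/mol, for the methoxymethyl member it is 15.0 kcal/mol: the two lie 5.8 kcal/mol apart, and the methoxymethyl member has the lower barrier.

Going from the gas phase to the conductor-like model of toluene, the barrier of the cyclopropyl member moves by +1.2 kcal/mol, that of the methoxymethyl member by +2.3 kcal/mol; the gap, the methoxymethyl member's barrier less the cyclopropyl member's, goes from -6.9 kcal/mol to -5.8 kcal/mol: a move of 1.1 kcal/mol.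

Taking the counted pairs of the class together, 271 pairs of 267 reactions, a gap moves by 0.2 kcal/mol in the median where a barrier moves by 1.4 kcal/mol (sizes alone), and by 0.5 kcal/mol or less in eight pairs of ten; of the 163 pairs with a called gap in the gas phase the order is the same in the conductor-like model of toluene for 144, the other way round for none and too close to call for 19; the class's count takes in this pair too.

For a further pair of this class, the gap in the conductor-like model of toluene is estimated as the gap in the gas phase, plus or minus 0.5 kcal/mol in eight cases of ten; the barriers themselves move at least twice as far: 1.4 kcal/mol in the median against 0.2 kcal/mol; what is counted is what the change of medium does to a pair's gap, not the error of the continuum model.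

This pair's own move of the gap, 1.1 kcal/mol, lies beyond the 0.5 kcal/mol that covers eight cases of ten; and the order stands: the lower barrier is the methoxymethyl member's in the gas phase and in the conductor-like model of toluene.

How often such an estimate holds was counted on some computed cases of the class; for further cases it may hold less often.

Outside that comparison, on the same geometries, the more reliable ωB97M-V/def2-TZVP gives gas-phase barriers of 28.2 kcal/mol for the cyclopropyl member and 22.3 kcal/mol for the methoxymethyl member.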